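The structures as drawn are `CC[C:1]#[N+:5][N-:8]C.C[C:6](C1CC1)=[CH2:4]>>CC[C:1]1=[N:5][N:8](C)[CH2:4][C@@:6]1(C)C1CC1`. As drawn, from left to right, this step is a 1,3-dipolar cycloaddition of a nitrile imine to an alkene. The nitrile imine carries an ethyl group on C1, which is triple-bonded to N5; N5 bears the formal positive charge and is joined to N8, which bears the formal negative charge and a methyl group. The alkene has an unsubstituted methylene end at C4, double-bonded to C6, and C6 carries a methyl group and a cyclopropyl group. Two bonds form: C1-C6 joins the nitrile carbon to the substituted alkene carbon, and N8-C4 joins the methyl-bearing nitrogen to the methylene end. C1-N5 drops to a double bond, and C6-C4 drops to a single bond. In the product, C1, N5, N8, C4 and C6 make up one ring, with no formal charge on any atom. C6 holds four different groups there and is a stereocentre, drawn in one configuration. Every structure stays as optimised in the gas phase; a solvent model changes the energy alone; barriers are heights above the separated molecules; barriers are told in electronic energy, at B3LYP-D3(BJ)/def2-SVP. This step's barrier is 4.7 kcal/mol in the gas phase and 5.7 kcal/mol in a conductor-like polarizable continuum model of toluene: a change of +1.0 kcal/mol. Among the steps counted for the class, 217 in all, the shifts centre on a median of +1.2 kcal/mol, with eight of ten inside +0.8 kcal/mol to +1.7 kcal/mol; this step is one of the counted; it lies within that span. Where a further step of this class comes in, add 1.2 kcal/mol to its barrier in the gas phase to estimate the one in the conductor-like model of toluene; the margin that goes with the estimate is 0.5 kcal/mol, the farthest that the span runs from its median; the margin tells how well the one medium's barrier can stand in for the other's, nothing on the continuum model's accuracy. Taking this step as the case, 4.7 kcal/mol plus 1.2 kcal/mol is 5.9 kcal/mol, beside 5.7 kcal/mol computed in the conductor-like model of toluene, so that 0.2 kcal/mol lies between the two, inside the margin; the barrier in the gas phase, left as it is, lies 1.0 kcal/mol from the value computed in the conductor-like model of toluene.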